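In `O=[C:3]=[CH:9]Br` a bromine atom and a hydrogen sit on C9, and C9 is doubly bonded to C3, the central carbon of the ketene, which also bears a doubly bonded oxygen. In `C[Si](C)(C)CC[CH:7]=[O:5]` the aldehyde carbon C7 carries a hydrogen and a two-carbon chain ending in a trimethylsilyl group, and O5 is the carbonyl oxygen of that aldehyde. The case under discussion joins these two molecules, as drawn in `O=[C:3]=[CH:9]Br.C[Si](C)(C)CC[CH:7]=[O:5]>>C[Si](C)(C)CC[C@H:7]1[C@@H:9](Br)[C:3](=O)[O:5]1`. Two bonds form: C9-C7 links the carbon bearing bromine to the carbon bearing the chain, and C3-O5 links the central ketene carbon to the aldehyde oxygen. C9-C3 drops to a single bond, and C7-O5 drops to a single bond. The product is a lactone with a four-membered ring, and its two neighbouring ring carbons carry the bromine and the silyl chain.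

Both paths make and change the same bonds. The cis lactone path leads to `C[Si](C)(C)CC[C@@H:7]1[O:5][C:3](=O)[C@@H:9]1Br`, and the trans lactone path leads to `C[Si](C)(C)CC[C@@H:7]1[O:5][C:3](=O)[C@H:9]1Br`. The two lactones differ in the configuration at C9.

The forecaster pictured an approach in which the two substituents are brought close on the way to the cis lactone and kept apart on the way to the trans lactone. The forecaster judged that repulsion between bromine and the alkyl chain would matter most once the carbon-carbon bond formed. The forecaster argued that attractive contacts between bromine and the chain could offset this repulsion in part. The forecaster reasoned that the remote silyl group would not strongly alter this balance. The forecaster expected that the trans lactone path would have the lower barrier.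

What follows is electronic energy at ωB97M-V/def2-TZVP on geometries from B3LYP-D3(BJ)/def2-SVP in the gas phase wherever nothing else is named, with each barrier counted from the separated molecules. The blind forecast that the trans lactone path would have the lower barrier does not hold: the barrier in electronic energy above the separated molecules at ωB97M-V/def2-TZVP//B3LYP-D3(BJ)/def2-SVP in the gas phase on the cis lactone path, 17.1 kcal/mol, and that on the trans lactone path, 16.6 kcal/mol, are about the same.

Side by side, the barrier in electronic energy above the separated molecules at ωB97M-V/def2-TZVP//B3LYP-D3(BJ)/def2-SVP in the gas phase of the trans lactone path and that of the cis lactone path lie 0.5 kcal/mol apart, which counts as about the same. The trans lactone path and the cis lactone path lie too close to name a winner.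

The next question concerns the structures of the two saddle points. Charges are IAO charges and bond orders are Wiberg bond orders in the IAO basis, at B3LYP-D3(BJ)/def2-SVP. In the calculation, the transition state is early in both paths. Turning to the forming bonds and the carbon atoms, the two paths are about the same in the mean share of their change in bond order that the two forming bonds have made, the charge on C9, the charge on C3 and the charge on C7, all at the transition state.

Two quantities set the transition states apart. The first is the synchronicity of the bond changes: the synchronicity at the transition state of the cis lactone path, 0.79, is larger than that at the transition state of the trans lactone path, 0.73. The second concerns the aldehyde oxygen: the charge on O5 at the transition state of the trans lactone path, -0.35 e, is more positive than that at the transition state of the cis lactone path, -0.38 e.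

For the overall change from the two reactants to each lactone, the reaction energy in electronic energy between the separate, relaxed molecules of the two sides at ωB97M-V/def2-TZVP//B3LYP-D3(BJ)/def2-SVP in the gas phase on the cis lactone path, -38.3 kcal/mol, and that on the trans lactone path, -38.2 kcal/mol, are about the same. A second pair of barriers stands beside the first: the barrier in electronic energy above the separated molecules at B3LYP-D3(BJ)/def2-SVP in the gas phase on the cis lactone path, 13.3 kcal/mol, and that on the trans lactone path, 12.5 kcal/mol, are about the same.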